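The reactant end of the path holds two molecules, an aryl azide and an alkyne, bonded as drawn in `N#Cc1ccc([N:2]=[N+:9]=[N-:8])cc1.C[C:6]#[C:3]c1ccoc1>>C[c:6]1[n:2](-c2ccc(C#N)cc2)[n:9][n:8][c:3]1-c1ccoc1`.

As drawn, from left to right, this step is a 1,3-dipolar cycloaddition of an azide to an alkyne.

In the azide, the chain of three nitrogens hangs from a benzene ring by N2. N8 is the terminal nitrogen, and N9 stands between the two, bonded to no other atom. The benzene ring carries a cyano group para to N2. In the alkyne, C6 and C3 are joined by the triple bond. C6 carries a methyl group and C3 carries a furan ring.

Two bonds form, N2-C6 and N8-C3. Each end of the azide chain meets one end of the triple bond, and the drawn product has a five-membered ring made of N2, N9, N8, C3 and C6. That ring holds three nitrogens and two carbons. The pairing as drawn puts the aryl ring and the methyl group on neighbouring ring atoms, N2 and C6, while the furan ring stands on C3, next to N8. The cyano group, the methyl group and the furan ring are drawn alike on both sides of the reaction.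

The setting, unless another is named: electronic energy, B3LYP-D3(BJ)/def2-SVP, the gas phase, with a barrier measured from the complex of the two partners. By bond order is meant the Wiberg bond order in the IAO basis, by charge the IAO charge.

The pairs of atoms to look at on the climb are N2 with C6 and N8 with C3: at 26% of the stretch of the path in which the bonds change, the electronic energy at B3LYP-D3(BJ)/def2-SVP in the gas phase is 23.5 kcal/mol above the complex of the two partners, with N2-C6 at 2.33 Å (bond order 0.20), N8-C3 at 2.16 Å (0.28).

Where does the transition state lie? The transition state lies at 29% of the stretch of the path in which the bonds change.

How high is the climb to it? The climb comes out in the calculation as a 23.6 kcal/mol barrier at B3LYP-D3(BJ)/def2-SVP in the gas phase, in electronic energy, above the complex of the two partners, and beside it stands a 27.8 kcal/mol barrier at ωB97M-V/def2-TZVP//B3LYP-D3(BJ)/def2-SVP in the gas phase, in electronic energy, above the complex of the two partners.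

How far have the bond changes come at the transition state? Judged by how far the bond changes have come at the transition state, 22% on average (under 40% early, over 60% late), the transition state is early; the per cent of the stretch says where it lies on the way, which is another measure.

Along the path the bonds change in one stage.

How do the pairs N2 with C6 and N8 with C3 stand near the close of the stretch? At 97% of the stretch of the path in which the bonds change, the electronic energy at B3LYP-D3(BJ)/def2-SVP in the gas phase is 33.8 kcal/mol below the complex of the two partners, with N2-C6 at 1.51 Å (bond order 1.11), N8-C3 at 1.40 Å (1.22).

From the point at 97% of that stretch the energy has 25.6 kcal/mol yet to fall to the minimum at the product end of the path. The calculation gives a reaction energy of -59.4 kcal/mol at B3LYP-D3(BJ)/def2-SVP in the gas phase, in electronic energy, between the minima at the two ends of the path.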